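In `Brc1ccc(S[C:1]([O:9][CH2:6][CH:8]=[CH2:2])=[S:3])cc1>>Brc1ccc(S[C:1](=[O:9])[S:3][CH2:2][CH:8]=[CH2:6])cc1`, S3-C2 forms. O9-C6 breaks in the same step. The step drawn here, read from left to right, is a concerted [3,3] rearrangement of an O-allylic thiono compound to the S-allylic thiolo compound.

The reactant, `[CH2:2]=[CH:8][CH2:6][O:9][C:1](=[S:3])Sc1ccc(Br)cc1`, is a dithiocarbonate. Its central carbon C1 carries three heteroatoms: the thione sulfur S3 by a double bond, the oxygen O9 by a single bond, and an unlabelled sulfur by a single bond. O9 carries an allyl group, and the labels run along that chain from the methylene carbon C6, through the methine carbon C8, to the terminal methylene carbon C2, with the carbon-carbon double bond drawn between C8 and C2. The product, `[CH2:6]=[CH:8][CH2:2][S:3][C:1](=[O:9])Sc1ccc(Br)cc1`, holds the same atoms in a new connection. C1 now bears O9 as a carbonyl oxygen, and S3 is a single-bonded sulfur that carries the allyl chain through C2. The chain is therefore attached by its other end: C2 is now the methylene carbon on the heteroatom, and C6 is the terminal methylene carbon.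

The drawn bond orders change along both arms of the system. C1-O9 rises to a double bond and S3-C1 drops to a single bond, so the double bond to C1 passes from sulfur to oxygen. C6-C8 rises to a double bond and C8-C2 drops to a single bond, so the carbon-carbon double bond passes to the other side of C8.

As for what the reacting atoms bear, the three carbons of the chain carry hydrogen alone: two each on C6 and C2, and one on C8. The substituent at C1 is the unlabelled sulfur, which is bonded to a para-bromophenyl ring. The bromine stands on the ring carbon opposite that sulfur. This sulfur and its ring are drawn alike on both sides of the reaction. At the saddle point the reacting atoms S3, C1, O9, C6, C8 and C2 form a ring of six atoms, in a boat shape.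

At B3LYP-D3(BJ)/def2-SVP in the gas phase: electronic energies, counted from the minimum at the reactant end of the path; a bond's progress is the share made of its change in Wiberg bond order between the path's two ends. 24.9 kcal/mol up to the saddle point, -13.9 kcal/mol from end to end of the path. At the saddle point S3-C2 measures 2.60 Å (bond order 0.29) and O9-C6 measures 1.90 Å (bond order 0.42). At the saddle point the two forming and breaking bonds have come 41% of their way on the mean; its class, 205 steps computed alike, has a median of 42%, with eight of ten from 40% to 44%: this step lies at the lower edge of that span, within a point of its end. Of these steps the half with a reaction energy of -11.7 kcal/mol or under has its saddle points at a median of 41%, the other half at 43%: 2 points apart, the more downhill half the less far along, but step by step the tie is weak (a correlation of +0.47 between reaction energy and progress; under +0.50): in this class the two halves do not part clearly; this step is of the more downhill half. Its class beside two others computed alike, in the order of their median reaction energies; each gives that median and the median of how far the bonds have come at the saddle points: 131 steps of the kind a 1,3-dipolar cycloaddition of an azomethine ylide to an alkyne: -67.7 kcal/mol, 20%; this step's own class, 205 steps: -11.7 kcal/mol, 42%; 49 steps of the kind a 1,5-shift of a silyl group between the two oxygens of a silyl enol ether of a 1,3-dicarbonyl compound: +0.7 kcal/mol, 50%. Of every 100 steps of this step's class 0 have the bond in S3-C2's place further along at the saddle point, 77 the one in O9-C6's place, and in 23 the two are level or no call can be made; in this step O9-C6 is the further along. On a next step of this step's class allow for 2 points to either side of the class's median: eight of ten or more of its steps lie within that.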